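The cation `[CH2:5]=[CH:9]C(=[OH+])/[CH:3]=[CH:1]/[Br:4]` carries a hydroxyl group on the carbon at the middle of its five-carbon chain. One arm ends in the methylene carbon C5, joined by a double bond to C9. The other ends in C1, which bears the bromine and is joined by a double bond to C3. In the step, C5-C1 forms between the two chain ends, while C5-C9, C3-C1 and the carbon-oxygen bond each drop to a single bond, and the bond from C3 to the hydroxyl-bearing carbon rises to a double bond. The product `OC1=C[C@@H](Br)C[CH+]1` is a five-membered ring. Its formal positive charge stands on a ring carbon, whereas in the reactant it stands on oxygen.

From the structures one would expect the open cation to close easily in the gas phase. The forecaster reasoned that the new sigma bond and the delocalization in the ring cation should repay the lost conjugation. The hydroxyl group was thought to stabilize the ring cation by donation from oxygen, which is probably mistaken, since the group sits on the middle carbon of the allyl unit, where it cannot share the charge by resonance. The forecaster expected a downhill reaction, since one sigma bond would replace a pi bond while charge delocalization would largely remain. The forecaster reasoned that bromine would lose its conjugation on the tetrahedral C1, and that this should temper the energy released.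

To put numbers on the step: barriers are counted from the reactant at its lowest located minimum; unless something else is named they are given in electronic energy, in the gas phase, at ωB97M-V/def2-TZVP//B3LYP-D3(BJ)/def2-SVP. The ring closure meets a barrier in electronic energy above the reactant at its lowest located minimum at ωB97M-V/def2-TZVP//B3LYP-D3(BJ)/def2-SVP in the gas phase that comes to 21.8 kcal/mol. The blind forecast of 16.0 kcal/mol for the barrier in electronic energy above the reactant at its lowest located minimum at ωB97M-V/def2-TZVP//B3LYP-D3(BJ)/def2-SVP in the gas phase came out 5.8 kcal/mol too low. The same closure has a 3.7 kcal/mol reaction energy in electronic energy between the separate, relaxed molecules of the two sides at ωB97M-V/def2-TZVP//B3LYP-D3(BJ)/def2-SVP in the gas phase. On the energy balance of the step, the blind forecast of -8.0 kcal/mol for the reaction energy in electronic energy between the separate, relaxed molecules of the two sides at ωB97M-V/def2-TZVP//B3LYP-D3(BJ)/def2-SVP in the gas phase came out 11.7 kcal/mol too low.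

The count can also start where the path itself starts, which gives a barrier in electronic energy above the minimum at the reactant end of the path at ωB97M-V/def2-TZVP//B3LYP-D3(BJ)/def2-SVP in the gas phase that comes to 19.7 kcal/mol. A further variable is the level of theory, and here the barrier in electronic energy above the reactant at its lowest located minimum in the gas phase, always with the saddle point and the minima on both sides as optimised at B3LYP-D3(BJ)/def2-SVP, comes to 24.6 kcal/mol at B3LYP-D3(BJ)/def2-SVP, 24.9 kcal/mol at B3LYP/6-31G(d), 22.7 kcal/mol at M06-2X/6-31G(d) and 21.8 kcal/mol at ωB97M-V/def2-TZVP. Taking the level that supplied the geometries as the reference, in electronic energy in the gas phase, the change from B3LYP-D3(BJ)/def2-SVP to B3LYP/6-31G(d)//B3LYP-D3(BJ)/def2-SVP moves the barrier, counted from the reactant at its lowest located minimum, by 0.3 kcal/mol, which counts as about the same. In electronic energy in the gas phase, the change from B3LYP-D3(BJ)/def2-SVP to M06-2X/6-31G(d)//B3LYP-D3(BJ)/def2-SVP lowers the barrier, counted from the reactant at its lowest located minimum, by 1.9 kcal/mol.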